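Let us begin with what the forecaster could see, and what not. On the board were the structures, the list of bonds that change, the method and the medium, and the questions put to it. Hidden from it was every number of the calculation. We start where it started, with `C[N:5](O)[CH2:6][N:3](N)[CH3:7]` on the left and `N[N:3]=[CH2:6]` and `C[N:5](O)[CH3:7]` on the right.

We read the drawing together. C6 is a methylene carbon that sits between two nitrogens, N3 and N5. N3 carries an amino group and the methyl carbon C7. N5 carries a hydroxyl group and a methyl group of its own. On the product side the methyl carbon C7 is attached to N5, the methylene carbon has let go of N5, and it is doubly bonded to N3. In labels: C7-N5 forms, C7-N3 breaks, C6-N5 breaks. The atoms N3, C6, N5 and C7 close a ring of four at the transition state, and one molecule becomes two.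

Now the forecaster's reasoning. It pictured a methyl group that migrates from one nitrogen to the other in the same event in which the molecule falls apart. The forecaster reasoned that a methyl carbon has nothing of its own to support a bridging arrangement. In the forecaster's view C7 would have to pass through a five-coordinate situation, with partial bonds to two nitrogens that sit one atom apart. It reasoned that the angles of such an arrangement would be costly, and it expected the barrier to be among the high ones for a process in one event. The forecaster judged the reaction to be close to thermoneutral, and from that it inferred a transition state that should be central. For the migrating methyl group it expected both partial bonds to be stretched, and it guessed that C7-N5 would be somewhat the longer of the two.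

We turn to the optimised saddle point and take the geometry before any energy. We look at the bond that forms. In the optimised structure we find C7-N5 at 2.07 Å at the transition state, against C7-N5 at 1.45 Å at the product end of the path. The blind forecast of 2.15 Å for C7-N5 at the transition state is 0.08 Å longer than the calculated value and counts as a hit.

Next to it on the board stands the bond that the methyl group gives up. It starts with C7-N3 at 1.45 Å at the reactant end of the path, and the saddle point has C7-N3 at 2.27 Å at the transition state. On this distance, the forecast of 2.05 Å for C7-N3 is 0.22 Å shorter than the calculated value. The guess that C7-N5 would be the longer of the two partial bonds does not hold: it is the shorter.

There is one bond of the ring left to ask about, the one between the methylene carbon and the hydroxylamine nitrogen. The computed geometries show C6-N5 at 1.46 Å at the reactant end of the path and C6-N5 at 1.49 Å at the transition state.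

Lengths are one way of asking how far a bond has come; bond orders are another. A word on conventions: the charges are IAO charges and the bond orders are of Wiberg's kind, in the IAO basis, at B3LYP-D3(BJ)/def2-SVP. For the methyl carbon we read a C7-N5 bond order of 0.44 at the transition state and a C7-N3 bond order of 0.43. In terms of progress, C7-N5 stands at 43% of its change in bond order, and C7-N3 stands at 57% of its change in bond order. For the bond at the methylene carbon, C6-N5 stands at 9% of its change in bond order. As for the sequence, along the path C7-N5 changes before C6-N5, and along the path C7-N3 changes before C6-N5. Across the ring, the three forming and breaking bonds have made 37% of their change in bond order on average at the transition state. That brings us to the place of the saddle point on the path: the blind forecast that the transition state would be central does not hold: this is an early transition state.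

What remains is the height of the climb. Before we write an energy on the board, we fix the convention: the level is ωB97M-V/def2-TZVP//B3LYP-D3(BJ)/def2-SVP in the gas phase and the energies are given in electronic energy, unless something else is named; a barrier is counted from the minimum at the reactant end of the path. Between the two ends the calculation gives a 3.9 kcal/mol reaction energy in electronic energy between the minima at the two ends of the path at ωB97M-V/def2-TZVP//B3LYP-D3(BJ)/def2-SVP in the gas phase. For the climb itself we write down a barrier of 82.1 kcal/mol in electronic energy above the minimum at the reactant end of the path at ωB97M-V/def2-TZVP//B3LYP-D3(BJ)/def2-SVP in the gas phase. The blind forecast of 52.0 kcal/mol for the barrier in electronic energy above the minimum at the reactant end of the path at ωB97M-V/def2-TZVP//B3LYP-D3(BJ)/def2-SVP in the gas phase lies 30.1 kcal/mol under the calculated value.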